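`F[C:6]([CH:9]=[CH2:1])=[CH2:7].O=C1C=CC(=O)[CH:5]=[C:3]1Cl`

Student: If a paper quotes a barrier for this cycloaddition, how high is that barrier at one level of theory, and how high at another?

Tutor: Begin with the bonds. Two new bonds have to be made: C1-C3 forms and C7-C5 forms. Nothing is broken outright. Within `F[C:6]([CH:9]=[CH2:1])=[CH2:7]`, C1-C9 drops to a single bond, C6-C7 drops to a single bond, and C9-C6 rises to a double bond. Within `O=C1C=CC(=O)[CH:5]=[C:3]1Cl`, C3-C5 drops to a single bond. C6 carries the fluorine and C3 carries the chlorine, so the chlorine ends up on a carbon shared by both rings of `O=C1C=CC(=O)[C@@]2(Cl)CC=C(F)C[C@@H]12`. At the saddle point the reacting atoms form a ring of six atoms, and its shape is exo.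

Now the energies. All structures, the saddle point and the minima on both sides, were optimised at B3LYP-D3(BJ)/def2-SVP; every other level is a single point on those structures. The convention for what comes next: barriers are counted from the separated molecules; unless something else is named they are given in electronic energy, in the gas phase, at B3LYP-D3(BJ)/def2-SVP. How high is the climb at the level of the geometries themselves? The answer is a barrier of 12.4 kcal/mol in electronic energy above the separated molecules at B3LYP-D3(BJ)/def2-SVP in the gas phase. For the step as a whole the same level gives a -43.6 kcal/mol reaction energy in electronic energy between the separate, relaxed molecules of the two sides at B3LYP-D3(BJ)/def2-SVP in the gas phase.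

What comes out when the structures are kept and the level is exchanged? Take the levels with the same basis set to begin with. One of them yields a barrier of 24.4 kcal/mol in electronic energy above the separated molecules at B3LYP/def2-SVP//B3LYP-D3(BJ)/def2-SVP in the gas phase. Against the starting level, in electronic energy in the gas phase, the change from B3LYP-D3(BJ)/def2-SVP to B3LYP/def2-SVP//B3LYP-D3(BJ)/def2-SVP raises the barrier, counted from the separated molecules, by 12.0 kcal/mol. Its value for the whole step is a -32.7 kcal/mol reaction energy in electronic energy between the separate, relaxed molecules of the two sides at B3LYP/def2-SVP//B3LYP-D3(BJ)/def2-SVP in the gas phase.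

The next name on the list returns a barrier of 10.2 kcal/mol in electronic energy above the separated molecules at PBE0-D3(BJ)/def2-SVP//B3LYP-D3(BJ)/def2-SVP in the gas phase. Here, in electronic energy in the gas phase, the change from B3LYP-D3(BJ)/def2-SVP to PBE0-D3(BJ)/def2-SVP//B3LYP-D3(BJ)/def2-SVP lowers the barrier, counted from the separated molecules, by 2.2 kcal/mol. With it comes a -53.7 kcal/mol reaction energy in electronic energy between the separate, relaxed molecules of the two sides at PBE0-D3(BJ)/def2-SVP//B3LYP-D3(BJ)/def2-SVP in the gas phase.

Two levels remain, and they share another basis set. What do they say about the same saddle point? The single point of one of them leads to a barrier of 20.2 kcal/mol in electronic energy above the separated molecules at ωB97X-D/def2-TZVP//B3LYP-D3(BJ)/def2-SVP in the gas phase. As for the difference, in electronic energy in the gas phase, the change from B3LYP-D3(BJ)/def2-SVP to ωB97X-D/def2-TZVP//B3LYP-D3(BJ)/def2-SVP raises the barrier, counted from the separated molecules, by 7.8 kcal/mol. The step itself has a -42.7 kcal/mol reaction energy in electronic energy between the separate, relaxed molecules of the two sides at ωB97X-D/def2-TZVP//B3LYP-D3(BJ)/def2-SVP in the gas phase.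

For the other one we find a barrier of 18.8 kcal/mol in electronic energy above the separated molecules at ωB97M-V/def2-TZVP//B3LYP-D3(BJ)/def2-SVP in the gas phase, and beside it stands a -45.1 kcal/mol reaction energy in electronic energy between the separate, relaxed molecules of the two sides at ωB97M-V/def2-TZVP//B3LYP-D3(BJ)/def2-SVP in the gas phase. Set against the level of the geometries, in electronic energy in the gas phase, the change from B3LYP-D3(BJ)/def2-SVP to ωB97M-V/def2-TZVP//B3LYP-D3(BJ)/def2-SVP raises the barrier, counted from the separated molecules, by 6.4 kcal/mol.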